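The forecaster had before it the two drawn structures, the list of bonds that change, and the question; it had no geometry of the saddle point and no energy. The reactant is `[H]/[O+]=[C-:5]/[N:7](N)/[C:1](N)=N/O`. In it the divalent carbon C5 stands between a protonated oxygen and the nitrogen N7, and N7 carries an amino group as well as C1, the carbon that bears a further amino group and the oxime nitrogen. The product is `N[C:1](=N\O)/[C:5](O)=[N:7]/N`. Comparing the two drawings, C1-N7 breaks and C5-C1 forms, and C1 with all its substituents ends up on the neighbouring atom of the chain. In the product drawing the formal charges on oxygen and C5 are gone.

The forecaster reasoned that C5 is a carbene centre steadied by its two neighbours, the oxygen and N7. It pictured the step as a shift of C1 from N7 to the adjacent carbon through a bridged arrangement, and it expected no intermediate on the way. The forecaster argued that the support from N7 would have to be given up in part at the saddle point, so the barrier should be well away from zero. It also judged that the product would lie well beneath the reactant, and that this would hold the barrier down. For the geometry the forecaster pictured the migrating carbon about midway between its two partners. Both changing bonds were expected to be markedly stretched there, and the saddle point was guessed to be central.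

The geometry comes before any energy. At the start of the path the optimised structure has C1-N7 at 1.42 Å at the reactant end of the path. At the saddle point the same bond appears as C1-N7 at 1.63 Å at the transition state, and the forecast of 1.85 Å for C1-N7 was 0.22 Å too long. The other partner of the migrating carbon is found with C5-C1 at 1.72 Å. On this distance, the forecast of 2.05 Å for C5-C1 was 0.33 Å too long. Once the migration is complete the structure shows C5-C1 at 1.48 Å at the product end of the path.

How far the two bonds have come is a matter of bond orders; by bond order is meant the Wiberg bond order in the IAO basis, by charge the IAO charge, at B3LYP-D3(BJ)/def2-SVP. The calculation assigns a bond order of 0.55 for C5-C1 at the transition state and a bond order of 0.61 for C1-N7. Expressed as progress, the two forming and breaking bonds have made 47% of their change in bond order on average. As to where the saddle point lies along the path, the blind forecast that the transition state would be central holds: the saddle point is central. The vibrational analysis yields a single imaginary frequency of 435i cm-1.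

The energies remain, and their convention needs stating once: what follows is electronic energy at ωB97M-V/def2-TZVP on geometries from B3LYP-D3(BJ)/def2-SVP in the gas phase wherever nothing else is named, with each barrier counted from the minimum at the reactant end of the path. Between its two ends the step has a reaction energy of -35.8 kcal/mol in electronic energy between the minima at the two ends of the path at ωB97M-V/def2-TZVP//B3LYP-D3(BJ)/def2-SVP in the gas phase. The climb to the bridged structure is a barrier in electronic energy above the minimum at the reactant end of the path at ωB97M-V/def2-TZVP//B3LYP-D3(BJ)/def2-SVP in the gas phase that comes to 40.0 kcal/mol. The blind forecast of 28.0 kcal/mol for the barrier in electronic energy above the minimum at the reactant end of the path at ωB97M-V/def2-TZVP//B3LYP-D3(BJ)/def2-SVP in the gas phase was 12.0 kcal/mol too low.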